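In `CC(C)(C)O[C:1]1=[CH:8][O:3][C:2]1(C)C>>CC(C)(C)O[C:1]([CH:8]=[O:3])=[C:2](C)C` one bond has to break: O3-C2, the ring bond between the oxygen and the carbon with two methyl groups. No bond forms between atoms that were apart. The remaining changes lie among the atoms already joined: O3-C8 rises to a double bond, C1-C2 rises to a double bond, and C8-C1 drops to a single bond.

As drawn, from left to right, this step is a four-electron ring opening of a 2H-oxete.

What sits on the reacting atoms? The reactant holds a four-membered ring. Its members are C1, C8, O3 and C2. C1 bears the tert-butoxy group, C8 a single hydrogen, and C2 two methyl groups. In the product, C8 and O3 make up an aldehyde group on C1, and C2 keeps its two methyl groups.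

How far must the ring bond stretch to reach the saddle point? The optimised structures have O3-C2 at 1.48 Å at the reactant end of the path and O3-C2 at 2.06 Å at the transition state.

How much of the bond is left there? In what comes next, bond orders are Wiberg bond orders in the IAO basis and charges are IAO charges, at B3LYP-D3(BJ)/def2-SVP. The breaking bond stands with O3-C2 with a bond order of 0.46 at the transition state, and O3-C2 stands at 52% of its change in bond order.

What has become of the three bonds that change their order? The saddle point holds O3-C8 with a bond order of 1.34, C1-C2 with a bond order of 1.14 and C8-C1 with a bond order of 1.49.

Where between reactant and product does this structure lie? This is a central transition state.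

Does the path pause anywhere on its way to the product? The path has a single stage.

Does the breaking bond pull charge apart between its two atoms? The calculation places a charge of -0.40 e on O3 at the reactant end of the path, beside a charge of -0.46 e on O3 at the transition state. For the carbon partner, the pair is a charge of 0.25 e on C2 at the reactant end of the path and a charge of 0.23 e on C2 at the transition state.

How high is the climb, and where does the step end? From here on, energies are given in enthalpy at ωB97M-V/def2-TZVP//B3LYP-D3(BJ)/def2-SVP in the gas phase and a barrier is counted from the minimum at the reactant end of the path, unless something else is named. The climb comes out as a barrier of 28.6 kcal/mol at ωB97M-V/def2-TZVP//B3LYP-D3(BJ)/def2-SVP in the gas phase, in enthalpy, above the minimum at the reactant end of the path.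

The step ends with a reaction energy of -22.1 kcal/mol at ωB97M-V/def2-TZVP//B3LYP-D3(BJ)/def2-SVP in the gas phase, in enthalpy, between the minima at the two ends of the path.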